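Notes to self on the formamide plus imine step, starting from what the drawings show. The imine is `[H]/[N:4]=[C:1]1/CC1(C)C`. Its carbon C1 is a member of a three-membered ring, and the double bond to N4 hangs outside that ring. The neighbouring ring carbon on one side carries two methyl groups, the other ring neighbour is a methylene. N4 carries one hydrogen. The partner is `[NH2:3][CH:7]=O`: C7 bears the oxygen, the hydrogen H7 and the nitrogen N3, and H3 is one of the hydrogens on N3. The whole change, with labels, is `[H]/[N:4]=[C:1]1/CC1(C)C.O=[CH:7][NH2:3]>>CC1(C)C[CH:1]1[NH2:4].O=[C:7]=[NH:3]`.

Bookkeeping from the drawings: C1-H7 forms and N4-H3 forms, while C7-H7 breaks and N3-H3 breaks. The bond C1-N4 drops to a single bond, and N3-C7 rises to a double bond. The products are `CC1(C)C[CH:1]1[NH2:4]` and `[NH:3]=[C:7]=O`. The reacting atoms C7, H7, C1, N4, H3 and N3 make a ring of six atoms at the transition state.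

What would one expect from the structures alone? The forecaster reasoned that N4 is basic and H3 acidic, so that this contact would develop ahead of the other one. It thought that a protonated N4 would make C1 more electrophilic and would then pull H7 across. The forecaster therefore expected N4-H3 to change before C1-H7, and it expected a path in two stages through one transition state. The forecaster judged the driving force to be small, so the transition state should sit in the middle of the path. The forecaster argued that moving H7 off C7 would be the costly part, and it expected a high barrier with no acid or metal at hand.

Now the calculation. Conventions: the level is B3LYP-D3(BJ)/def2-SVP in the gas phase and the energies are given in electronic energy, unless something else is named; a barrier is counted from the complex of the two partners. Also, charges are IAO charges and bond orders are Wiberg bond orders in the IAO basis.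

Where do the four bonds to hydrogen stand at the reactant end of the stretch? In the computed path, at 1% of the stretch of the path in which the bonds change the electronic energy at B3LYP-D3(BJ)/def2-SVP in the gas phase is 17.3 kcal/mol above the complex of the two partners, with C1-H7 at 1.82 Å (bond order 0.06), N4-H3 at 1.73 Å (0.11), C7-H7 at 1.11 Å (0.84), N3-H3 at 1.05 Å (0.79).

Next thing to look at is the top of the profile and where H7 and H3 sit between their old and new partners there. For that point, at 40% of that stretch the energy is 36.4 kcal/mol, with C1-H7 at 1.51 Å (bond order 0.30), N4-H3 at 1.21 Å (0.52), C7-H7 at 1.25 Å (0.59), N3-H3 at 1.38 Å (0.38). This is the saddle point itself: the transition state comes at 40% of the stretch of the path in which the bonds change. On its position, the blind forecast that the transition state would be central holds: judged by how far the bond changes have come, the transition state is central.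

Do the two hydrogens cross in a set sequence? At the top, at the transition state, C1-H7 is less advanced than N4-H3, and at the transition state, N3-H3 and N4-H3 are about equally far along. For the hydrogen on nitrogen, N4-H3 is half changed at 39% of the stretch of the path in which the bonds change; for the hydrogen going to carbon, C1-H7 is half changed at 50% of that stretch. The sequence along the path: the blind forecast that N4-H3 would change before C1-H7 along the path has the numbers leaning in its favour: they put N4-H3 ahead, though not by enough on every measure for a firm call. As to how the profile is built, the forecast that the path would run in two stages does not hold: the path has a single stage.

How high is the climb? The path's own top corresponds to a barrier in electronic energy above the complex of the two partners at B3LYP-D3(BJ)/def2-SVP in the gas phase that comes to 36.4 kcal/mol. Single points on the same geometries yield a barrier in electronic energy above the complex of the two partners at ωB97M-V/def2-TZVP//B3LYP-D3(BJ)/def2-SVP in the gas phase that comes to 44.1 kcal/mol. The blind forecast of 38.0 kcal/mol for the barrier in electronic energy above the complex of the two partners at B3LYP-D3(BJ)/def2-SVP in the gas phase was 1.6 kcal/mol too high, which counts as a hit.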